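`F/[CH:2]=[CH:1]/[CH:6]=[CH2:8].O=C/[CH:3]=[CH:4]/C(F)(F)F`

Let us draw the ring in which the bonds change: at the saddle point the reacting atoms C8, C6, C1, C2, C3 and C4 form a ring of six, with the diene s-cis and the approach exo. The diene is `F/[CH:2]=[CH:1]/[CH:6]=[CH2:8]`, with fluorine on C2 and a methylene end at C8. Its partner is `O=C/[CH:3]=[CH:4]/C(F)(F)F`, where C3 bears the aldehyde group and C4 the trifluoromethyl group. We read the changes straight off the drawing. C8-C4 forms and C2-C3 forms. C6-C1 rises to a double bond. C8-C6 drops to a single bond, C1-C2 drops to a single bond, and C4-C3 drops to a single bond. What we get is `O=C[C@@H:3]1[C@@H:2](F)[CH:1]=[CH:6][CH2:8][C@H:4]1C(F)(F)F`, a cyclohexene in which C3 stands between the fluorine-bearing C2 and the trifluoromethyl-bearing C4.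

Now we want energies, and we fix our convention once: what follows is electronic energy at B3LYP-D3(BJ)/def2-SVP in the gas phase wherever nothing else is named, with each barrier counted from the separated molecules. How high is the saddle point, and where does the product lie? On its own geometries we have a barrier of 5.7 kcal/mol in electronic energy above the separated molecules at B3LYP-D3(BJ)/def2-SVP in the gas phase. For the product side the calculation gives a reaction energy of -46.7 kcal/mol in electronic energy between the separate, relaxed molecules of the two sides at B3LYP-D3(BJ)/def2-SVP in the gas phase.

The open question for us at the board is what the other levels make of this same step, as single points on those structures. We take them by name, beginning with the change of functional while the basis set stays. That brings a barrier of 4.2 kcal/mol in electronic energy above the separated molecules at PBE0-D3(BJ)/def2-SVP//B3LYP-D3(BJ)/def2-SVP in the gas phase, alongside a reaction energy of -56.1 kcal/mol in electronic energy between the separate, relaxed molecules of the two sides at PBE0-D3(BJ)/def2-SVP//B3LYP-D3(BJ)/def2-SVP in the gas phase. As for the shift, set against B3LYP-D3(BJ)/def2-SVP, PBE0-D3(BJ)/def2-SVP//B3LYP-D3(BJ)/def2-SVP lowers the barrier, counted from the separated molecules, by 1.5 kcal/mol, both in electronic energy in the gas phase.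

Next we keep that functional and change the basis set. We now read a barrier of 8.7 kcal/mol in electronic energy above the separated molecules at PBE0-D3(BJ)/def2-TZVP//B3LYP-D3(BJ)/def2-SVP in the gas phase. The product side comes with a reaction energy of -48.9 kcal/mol in electronic energy between the separate, relaxed molecules of the two sides at PBE0-D3(BJ)/def2-TZVP//B3LYP-D3(BJ)/def2-SVP in the gas phase. Here, set against B3LYP-D3(BJ)/def2-SVP, PBE0-D3(BJ)/def2-TZVP//B3LYP-D3(BJ)/def2-SVP raises the barrier, counted from the separated molecules, by 3.0 kcal/mol, both in electronic energy in the gas phase.

One level remains on our board, different in both functional and basis set. It yields a barrier of 13.0 kcal/mol in electronic energy above the separated molecules at ωB97X-D/6-311+G(d,p)//B3LYP-D3(BJ)/def2-SVP in the gas phase, and with it a reaction energy of -48.7 kcal/mol in electronic energy between the separate, relaxed molecules of the two sides at ωB97X-D/6-311+G(d,p)//B3LYP-D3(BJ)/def2-SVP in the gas phase. For the barrier, set against B3LYP-D3(BJ)/def2-SVP, ωB97X-D/6-311+G(d,p)//B3LYP-D3(BJ)/def2-SVP raises the barrier, counted from the separated molecules, by 7.2 kcal/mol, both in electronic energy in the gas phase.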